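On seeing `O[C@@H:1]1[CH:4]=[CH:2][CH2:9]CC1`, the forecaster thought of two hydrogens leaving a cyclohexene ring as one molecule. The structures themselves say what has to happen. H1 stands on C1, the carbon that also bears the hydroxyl group, and H9 stands on C9, the saturated carbon on the other side of the double bond. C1-H1 breaks, C9-H9 breaks, and H1-H9 forms. In the drawn product `O[C:1]1=[CH:4][CH:2]=[CH:9]CC1`, C1-C4 rises to a double bond, C2-C4 drops to a single bond and C9-C2 rises to a double bond. The labelled reaction is `O[C@H:1]1CC[CH2:9][CH:2]=[CH:4]1>>[H][H].O[C:1]1=[CH:4][CH:2]=[CH:9]CC1`, and the reacting atoms form a ring of six atoms at the transition state.

The forecaster reasoned that two bonds to hydrogen must be given up while the return is one bond between the hydrogens and one further pi bond, so the barrier should be high. It reasoned that the product is a conjugated dienol and not a benzene, so no special stabilisation of the product would help. The forecaster argued that the oxygen lone pair would stabilise the forming enol double bond, so C1-H1 should be somewhat weakened and the barrier should stand a little below that of the parent ring. For the geometry, the forecaster expected C1-H1 to be stretched but not yet gone, and it expected H1-H9 to be close to the free molecule's distance yet still longer. The forecaster judged that the bonds to carbon would keep considerable bonding, so it guessed a central transition state.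

The geometry comes before the energy. In the optimised structures the new bond has H1-H9 measuring 0.95 Å at the transition state, against H1-H9 measuring 0.76 Å at the product end of the path. The blind forecast of 1.02 Å for H1-H9 at the transition state came out 0.07 Å too long, which counts as a hit. The bond on the hydroxyl-bearing carbon starts with C1-H1 measuring 1.11 Å at the reactant end of the path and reaches C1-H1 measuring 1.65 Å at the transition state. On this distance, the forecast of 1.50 Å for C1-H1 came out 0.15 Å too short, which counts as a hit. Its partner on the other side of the ring shows C9-H9 measuring 1.56 Å.

The height of the saddle point needs a convention: unless something else is named, an energy here is an electronic energy at ωB97M-V/def2-TZVP on geometries from B3LYP-D3(BJ)/def2-SVP in the gas phase, and a barrier is counted from the minimum at the reactant end of the path. According to the calculation, the barrier in electronic energy above the minimum at the reactant end of the path in the gas phase, always with the saddle point and the minima on both sides as optimised at B3LYP-D3(BJ)/def2-SVP, comes to 52.1 kcal/mol at B3LYP-D3(BJ)/def2-SVP, 59.3 kcal/mol at M06-2X/def2-TZVP and 59.0 kcal/mol at ωB97M-V/def2-TZVP. The blind forecast of 63.0 kcal/mol for the barrier in electronic energy above the minimum at the reactant end of the path at ωB97M-V/def2-TZVP//B3LYP-D3(BJ)/def2-SVP in the gas phase came out 4.0 kcal/mol too high. The products lie at a reaction energy of 24.2 kcal/mol in electronic energy between the minima at the two ends of the path at ωB97M-V/def2-TZVP//B3LYP-D3(BJ)/def2-SVP in the gas phase.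

What remains is where along the path the saddle point sits, and here the charges are IAO charges and the bond orders are of Wiberg's kind, in the IAO basis, at B3LYP-D3(BJ)/def2-SVP. For the two breaking bonds, C1-H1 has covered 65% of the way to its product bond order at the transition state, and C9-H9 has covered 61% of the way to its product bond order. For the new bond, H1-H9 has covered 54% of the way to its product bond order. Over all of them, the three forming and breaking bonds have made 60% of their change in bond order on average. As to the position, the blind forecast that the transition state would be central does not hold: this is a late transition state.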